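`[CH2:2]=[NH+:3][CH2-:6].CCC[C:7](C)=[CH2:4]`

The bonds that have to be made are C2-C4 and C6-C7, in the step `[CH2:2]=[NH+:3][CH2-:6].CCC[C:7](C)=[CH2:4]>>CCC[C@:7]1(C)[CH2:6][NH:3][CH2:2][CH2:4]1`. As drawn, from left to right, this step is a 1,3-dipolar cycloaddition of an azomethine ylide to an alkene.

The dipole `[CH2:2]=[NH+:3][CH2-:6]` has N3 between its two ends, C2 and C6. C2 is a methylene carbon doubly bonded to N3. N3 carries a hydrogen and the positive charge, and C6 is a methylene carbon with the negative charge, singly bonded to N3. The alkene `CCC[C:7](C)=[CH2:4]` has its double bond between C4 and C7. C4 is the methylene end, and C7 bears a methyl group and a propyl group. Neither C4 nor C7 carries a charge as drawn.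

In the product `CCC[C@:7]1(C)[CH2:6][NH:3][CH2:2][CH2:4]1`, a ring of five atoms runs through C2, N3, C6, C7 and C4. C7 is a stereocentre that holds the methyl and propyl groups, and N3 keeps its hydrogen and carries no charge. C2 is joined to the methylene end C4, and C6 to the substituted carbon C7. C2-N3 drops to a single bond, and C4-C7 drops to a single bond. N3-C6 is a single bond as drawn on both sides.

From here on the step is followed along its path, from the reactant end toward the product end. The level is B3LYP-D3(BJ)/def2-SVP in the gas phase, the energies are given in electronic energy and a barrier is counted from the complex of the two partners, unless something else is named, and bond orders are Wiberg bond orders in the IAO basis. The atom pairs to watch are C2 with C4 and C6 with C7: once 1% of the stretch of the path in which the bonds change lies behind, the electronic energy at B3LYP-D3(BJ)/def2-SVP in the gas phase has come to 1.5 kcal/mol above the complex of the two partners; C2-C4 measures 2.94 Å (bond order 0.05), C6-C7 measures 2.96 Å (0.05).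

Where on the path does the transition state lie? The transition state lies at 42% of the stretch of the path in which the bonds change. The transition state is endo, and the reacting atoms in it form a ring of five atoms, namely C2, N3, C6, C7 and C4. Back to C2 with C4 and C6 with C7 at that point: once 42% of the stretch of the path in which the bonds change lies behind, the electronic energy at B3LYP-D3(BJ)/def2-SVP in the gas phase has come to 4.7 kcal/mol above the complex of the two partners; C2-C4 measures 2.49 Å (bond order 0.26), C6-C7 measures 2.47 Å (0.24).

How high is the barrier? The calculation gives a barrier that comes to 4.7 kcal/mol above the complex of the two partners, in electronic energy at B3LYP-D3(BJ)/def2-SVP in the gas phase. Beside it stands a barrier that comes to 6.4 kcal/mol above the complex of the two partners, in electronic energy at ωB97M-V/def2-TZVP//B3LYP-D3(BJ)/def2-SVP in the gas phase.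

Now the two new bonds, each of which joins an end of the dipole to a carbon of the alkene. Along the path the bonds change in one stage. Do C2-C4 and C6-C7 change together or one after the other? Along the path C2-C4 and C6-C7 change together. C2-C4 and C6-C7 are about equally far along at the transition state. Taking the two bonds one at a time, C2-C4 has made half of its change by 58% of the stretch of the path in which the bonds change, and C6-C7 has made half of its change by 59% of that stretch.

How far have the two forming bonds come at the transition state, judged by their bond orders? The two forming bonds have made 25% of their change in bond order at the transition state, on average: by that measure (under 40% early, over 60% late) it is early; where it lies on the way, in per cent of the stretch, is another measure.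

At 42% of the stretch of the path in which the bonds change, the path is not yet at its end: the energy there lies 64.1 kcal/mol above the minimum at the product end of the path. The whole step comes with a reaction energy of -59.4 kcal/mol between the minima at the two ends of the path, in electronic energy at B3LYP-D3(BJ)/def2-SVP in the gas phase.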